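`O=C1CC[N+:1](=[CH2:3])[N-:6]1.FC(F)(F)[C:5]#[CH:9]`

Two bonds have to be made in this step, C3-C5 and N6-C9, and the drawing marks none as broken outright: `O=C1CC[N+:1](=[CH2:3])[N-:6]1.FC(F)(F)[C:5]#[CH:9]>>O=C1CC[N:1]2[CH2:3][C:5](C(F)(F)F)=[CH:9][N:6]12`. The step drawn here, read from left to right, is a 1,3-dipolar cycloaddition of an azomethine imine to an alkyne.

The azomethine imine `[CH2:3]=[N+:1]1CCC(=O)[N-:6]1` is a five-membered ring in which two nitrogen atoms are bonded to each other. N1 bears a formal positive charge and holds the methylene carbon C3 by a double bond. N6 bears a formal negative charge and is joined to the carbonyl carbon of the ring. In the alkyne `[CH:9]#[C:5]C(F)(F)F`, C5 carries the trifluoromethyl group and C9 carries the hydrogen. Read from the labels, the methylene carbon C3 goes to C5, and the anionic nitrogen N6 goes to the terminal carbon C9.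

The drawn product shows what else has to change. C3-N1 drops to a single bond. C5-C9 is a triple bond in the alkyne and a double bond in the product, where C5 is bonded to both C3 and C9 and still carries the trifluoromethyl group. The formal charges on N1 and N6 are gone, and each of these atoms carries three single bonds. The product holds two five-membered rings that share the nitrogen-nitrogen bond.

What the drawing leaves open is where on the path the transition state lies, how high the barrier stands and how far the two new bonds have come at that point. Unless something else is named, an energy here is an electronic energy at B3LYP-D3(BJ)/def2-SVP in the gas phase and a barrier is counted from the complex of the two partners. The charges are IAO charges and the bond orders are of Wiberg's kind, in the IAO basis.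

On the way from the reactant end, the atoms to look at are C3 and C5 on one side and N6 and C9 on the other. 3% into the stretch of the path in which the bonds change, the electronic energy at B3LYP-D3(BJ)/def2-SVP in the gas phase stands at 4.3 kcal/mol above the complex of the two partners; C3-C5 is 2.74 Å long (bond order 0.06), N6-C9 is 2.51 Å long (0.08).

Where does the transition state lie? The transition state is reached at 37% of the stretch of the path in which the bonds change.

How high is the barrier? The calculation gives a barrier that comes to 9.3 kcal/mol in electronic energy above the complex of the two partners at B3LYP-D3(BJ)/def2-SVP in the gas phase. Beside it stands a barrier that comes to 11.2 kcal/mol in electronic energy above the complex of the two partners at ωB97M-V/def2-TZVP//B3LYP-D3(BJ)/def2-SVP in the gas phase.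

How far have the two new bonds come at the transition state? The two forming bonds have made 26% of their change in bond order at the transition state, on average: by that measure (under 40% early, over 60% late) it is early; where it lies on the way, in per cent of the stretch, is another measure. Along the path the bonds change in one stage.

The same two bonds, C3-C5 and N6-C9, are the ones to read at the next point. 75% into the stretch of the path in which the bonds change, the electronic energy at B3LYP-D3(BJ)/def2-SVP in the gas phase stands at 15.6 kcal/mol below the complex of the two partners; C3-C5 is 1.74 Å long (bond order 0.83), N6-C9 is 1.79 Å long (0.78). At 75% of that stretch the path is not yet at its end: the energy there lies 43.5 kcal/mol above the minimum at the product end of the path. The step has a reaction energy of -59.1 kcal/mol in electronic energy between the minima at the two ends of the path at B3LYP-D3(BJ)/def2-SVP in the gas phase.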